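Let us put both partners on the board and read them as drawn. The first is `CC(C)(C)/[CH:1]=[N+:2](/C)[O-:9]`. C1 carries one hydrogen and a tert-butyl group, N2 carries a methyl group and the formal positive charge, and O9 carries the formal negative charge. The three atoms C1, N2 and O9 form one chain, and the two ends of that chain are the atoms that make bonds. The second partner is `FC(F)(F)[C:5]#[CH:8]`. Its triple bond joins C5, which holds the trifluoromethyl group, to C8, which holds only a hydrogen. The two alkyne carbons are different, and the two ends of the chain are different, so there are two ways to bring them into a ring.

We take the substituted carbon at carbon path to begin with, written out as `CC(C)(C)/[CH:1]=[N+:2](/C)[O-:9].FC(F)(F)[C:5]#[CH:8]>>CC(C)(C)[C@H:1]1[N:2](C)[O:9][CH:8]=[C:5]1C(F)(F)F`. Here C1-C5 forms and O9-C8 forms. The product `CN1OC=C(C(F)(F)F)[C@H]1C(C)(C)C` has the trifluoromethyl group on the ring carbon next to the carbon that bears the tert-butyl group. On the substituted carbon at oxygen path, `CC(C)(C)/[CH:1]=[N+:2](/C)[O-:9].FC(F)(F)[C:5]#[CH:8]>>CC(C)(C)[C@@H:1]1[N:2](C)[O:9][C:5](C(F)(F)F)=[CH:8]1`, the alkyne is turned round: C1-C8 forms and O9-C5 forms. Its product `C[N:2]1[O:9][C:5](C(F)(F)F)=[CH:8][C@@H:1]1C(C)(C)C` has the trifluoromethyl group on the ring carbon bonded to oxygen. In both drawings the double bond C1-N2 drops to a single bond, and the triple bond of the alkyne is left as the ring's double bond. In both, the reacting atoms form a ring of five atoms at the transition state.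

What do we want to know? How long are the new bonds at each saddle point? How far has each come? How high is each barrier from the common starting point, and how wide is the gap between them?

Geometry comes before energy. The optimised saddle point shows C1-C5 at 2.32 Å and O9-C8 at 2.06 Å at the transition state of the substituted carbon at carbon path. With the alkyne turned round, we find C1-C8 at 2.26 Å and O9-C5 at 2.13 Å at the transition state of the substituted carbon at oxygen path. Before we speak of progress we need a convention: charges are IAO charges and bond orders are Wiberg bond orders in the IAO basis, at B3LYP-D3(BJ)/def2-SVP. On the question of how far the two new bonds have come, at the transition state of the substituted carbon at carbon path, O9-C8 and C1-C5 are about equally far along. As for where the saddle points lie along the way, the transition state is early in both paths.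

Now the charges, asking where the two saddle points differ. On the chain side, the two paths are about the same in the charge on C1 and the charge on O9, all at the transition state. That leaves the alkyne carbons to look at. The calculation places -0.19 e on C5 at the transition state of the substituted carbon at carbon path and -0.09 e on C8. For the other orientation it has -0.23 e on C8 at the transition state of the substituted carbon at oxygen path and -0.06 e on C5.

Now we need energies, and a convention for them: what follows is electronic energy at ωB97M-V/def2-TZVP on geometries from B3LYP-D3(BJ)/def2-SVP in the gas phase wherever nothing else is named, with each barrier counted from the separated molecules. How do the two products compare? In the computed energies, the reaction energy in electronic energy between the separate, relaxed molecules of the two sides at ωB97M-V/def2-TZVP//B3LYP-D3(BJ)/def2-SVP in the gas phase on the substituted carbon at carbon path, -58.6 kcal/mol, is lower than that on the substituted carbon at oxygen path, -56.4 kcal/mol. The geometries have barriers at their own level too, and there the barrier in electronic energy above the separated molecules at B3LYP-D3(BJ)/def2-SVP in the gas phase on the substituted carbon at oxygen path, 6.8 kcal/mol, is higher than that on the substituted carbon at carbon path, 4.7 kcal/mol. And the barriers that we set out to ask about? According to the calculation, going from the substituted carbon at oxygen path to the substituted carbon at carbon path lowers the barrier in electronic energy above the separated molecules at ωB97M-V/def2-TZVP//B3LYP-D3(BJ)/def2-SVP in the gas phase by 1.2 kcal/mol, from 11.2 kcal/mol to 10.0 kcal/mol. On these barriers, the substituted carbon at carbon path is favoured over the substituted carbon at oxygen path, of the paths computed.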